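The reaction as drawn is `CS[C:6](=[S:2])[O:3][C@@H:9](CCc1cccnc1)[CH3:5]>>CS[C:6]([SH:2])=[O:3].c1cncc(CC[CH:9]=[CH2:5])c1`. In the reactant, C9 bears one hydrogen, a two-carbon chain that ends at a pyridine ring, the methyl carbon C5 and the oxygen O3. O3 links C9 to C6, and C6 also carries the sulfur S2 through a double bond and a methylthio group. H5 stands on C5, the neighbour of C9. The step drawn here, read from left to right, is a Chugaev elimination. Comparing the two sides, H5-S2 forms, while H5-C5 and C9-O3 break. C5-C9 rises to a double bond, which gives the chain of `[CH2:5]=[CH:9]CCc1cccnc1` its terminal double bond. In the same step, O3-C6 rises to a double bond and C6-S2 drops to a single bond, which leaves `CS[C:6](=[O:3])[SH:2]` with the former H5 on S2. The pyridine ring and the methylthio group keep their bonds on both sides. At the saddle point, the reacting atoms H5, S2, C6, O3, C9 and C5 form a ring of six atoms. The saddle point and the minima on both sides were optimised at B3LYP-D3(BJ)/def2-SVP in the gas phase, and every other level here is a single point on those structures. How high is the barrier at the level of the optimisation, what is the reaction energy, and how far do these numbers differ from level to level? What follows is electronic energy at B3LYP-D3(BJ)/def2-SVP in the gas phase, with each barrier counted from the reactant at its lowest located minimum, wherever nothing else is named. For the step read from left to right, the calculation finds a barrier that comes to 33.7 kcal/mol in electronic energy above the reactant at its lowest located minimum at B3LYP-D3(BJ)/def2-SVP in the gas phase. Across the whole step there is a reaction energy of 18.4 kcal/mol in electronic energy between the separate, relaxed molecules of the two sides at B3LYP-D3(BJ)/def2-SVP in the gas phase.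

Exchanging the basis set alone leads to B3LYP-D3(BJ)/6-31G(d), applied to the optimised structures. What does the step show there? It has a barrier that comes to 35.1 kcal/mol in electronic energy above the reactant at its lowest located minimum at B3LYP-D3(BJ)/6-31G(d)//B3LYP-D3(BJ)/def2-SVP in the gas phase, and its two sides are separated by a reaction energy of 21.0 kcal/mol in electronic energy between the separate, relaxed molecules of the two sides at B3LYP-D3(BJ)/6-31G(d)//B3LYP-D3(BJ)/def2-SVP in the gas phase. Going from B3LYP-D3(BJ)/def2-SVP to B3LYP-D3(BJ)/6-31G(d)//B3LYP-D3(BJ)/def2-SVP, in electronic energy in the gas phase, raises the barrier, counted from the reactant at its lowest located minimum, by 1.4 kcal/mol. With that basis set kept and the functional exchanged, the level is M06-2X/6-31G(d). How high is the saddle point now? The calculation places it at a barrier that comes to 44.3 kcal/mol in electronic energy above the reactant at its lowest located minimum at M06-2X/6-31G(d)//B3LYP-D3(BJ)/def2-SVP in the gas phase. The two sides of the step then stand apart by a reaction energy of 23.1 kcal/mol in electronic energy between the separate, relaxed molecules of the two sides at M06-2X/6-31G(d)//B3LYP-D3(BJ)/def2-SVP in the gas phase. Going from B3LYP-D3(BJ)/def2-SVP to M06-2X/6-31G(d)//B3LYP-D3(BJ)/def2-SVP, in electronic energy in the gas phase, raises the barrier, counted from the reactant at its lowest located minimum, by 10.6 kcal/mol. The remaining level differs from that of the optimisation in functional and in basis set both, and for the saddle point it yields a barrier that comes to 36.2 kcal/mol in electronic energy above the reactant at its lowest located minimum at PBE0-D3(BJ)/def2-TZVP//B3LYP-D3(BJ)/def2-SVP in the gas phase. The step as a whole comes with a reaction energy of 16.1 kcal/mol in electronic energy between the separate, relaxed molecules of the two sides at PBE0-D3(BJ)/def2-TZVP//B3LYP-D3(BJ)/def2-SVP in the gas phase. Going from B3LYP-D3(BJ)/def2-SVP to PBE0-D3(BJ)/def2-TZVP//B3LYP-D3(BJ)/def2-SVP, in electronic energy in the gas phase, raises the barrier, counted from the reactant at its lowest located minimum, by 2.5 kcal/mol.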